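In `c1cncc(C[C:3]#[CH:2])c1.C[S:7][OH:1]>>C[S@@:7](/[CH:2]=[CH:3]/Cc1cccnc1)=[O:1]` the bonds to be made are C3-H1 and C2-S7, and the bond to be broken is O1-H1. As drawn, from left to right, this step is a syn addition of a sulfenic acid to an alkyne over five centres, giving the vinyl sulfoxide. One molecule, `[CH:2]#[C:3]Cc1cccnc1`, is a terminal alkyne: C2 is the end carbon and carries one hydrogen, and C3 carries a methylene group that links it to a pyridine ring, a six-membered ring with one nitrogen, at a carbon one atom removed from that nitrogen. The other molecule, `C[S:7][OH:1]`, is the sulfenic acid: S7 carries a methyl group and O1, and O1 carries H1. The triple bond C3-C2 drops to a double bond. In `C[S@:7](=[O:1])/[CH:2]=[CH:3]/Cc1cccnc1`, C2 carries S7 and its original hydrogen, C3 carries the former H1 and the methylene group, and the sulfur and the methylene group stand trans across the new double bond. O1 is now attached to S7 alone, by a bond drawn double, and S7 is a stereocentre, drawn as one configuration. Both barriers are electronic energies in the gas phase, counted from the separated molecules, on geometries from B3LYP-D3(BJ)/def2-SVP. -0.7 kcal/mol: by so much this step's barrier moves from M06-2X/def2-TZVP, 15.9 kcal/mol, to ωB97M-V/def2-TZVP, 15.2 kcal/mol. Eight of ten of the 338 steps of its class computed alike show a move between -1.1 kcal/mol and -0.3 kcal/mol, with a median of -0.6 kcal/mol: this step lies inside that span. The class's median added to the barrier at M06-2X/def2-TZVP estimates the barrier at ωB97M-V/def2-TZVP for a next step computed alike, 0.5 kcal/mol being the allowance: eight of ten or more of the steps counted came within the allowance. Before anything is added, this step's two barriers stand 0.7 kcal/mol apart; adding the median gives 15.3 kcal/mol and leaves 0.1 kcal/mol: within the allowance. This step is one of the 338 steps counted.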